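Let us put on the board what the forecaster could see: the open chain `C[C:7](/[N:5]=[C:3](/C)N)=[C:6](C)C`, the ring `C[C:7]1=[N:5][C:3](C)(N)[C:6]1(C)C`, the list of bonds that change, and the method to be used. It saw no energy, no distance and no bond order.

We read the drawing the same way. C6 is the alkene carbon with two methyl groups, and C3 is the carbon that bears a methyl group and an amino group. These two are the ends of the chain C6, C7, N5, C3. C3-C6 forms, and a ring of four atoms closes. C7-C6 drops to a single bond, C7-N5 rises to a double bond, and C3-N5 drops to a single bond.

Now the forecast. The forecaster reasoned that closing a small ring from a conjugated chain should cost energy and give up conjugation. It reasoned that the amino group should stabilise the open form, and that joining two carbons which both become fully substituted should push the barrier up further. From an energy-costing closure the forecaster inferred that the transition state should look like the ring, with the new bond expected to be already fairly short. For the barrier, the forecaster thought of the closure of a plain hydrocarbon diene as its reference and expected this case to lie toward the upper end of that range.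

Then we turn to the calculation, geometry before energy. At the saddle point the calculation gives C3-C6 at 2.20 Å at the transition state, and the closed ring shows C3-C6 at 1.59 Å at the product end of the path. For the electronic side we need a convention: charges are IAO charges and bond orders are Wiberg bond orders in the IAO basis, at B3LYP-D3(BJ)/def2-SVP. With that, the calculation gives C3-C6 with a bond order of 0.45 at the transition state, and C3-C6 has made 48% of its change in bond order. Around the ring we find C7-C6 with a bond order of 1.25, C7-N5 with a bond order of 1.56 and C3-N5 with a bond order of 1.24. As for the course of the closure, the path runs in one stage.

Do the two ends polarise on the way? The calculation gives C3 with a charge of 0.28 e at the reactant end of the path and C6 with a charge of -0.05 e. At the saddle point it gives C3 with a charge of 0.27 e at the transition state and C6 with a charge of -0.06 e.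

Now we need energies, and here too a convention: the level is ωB97M-V/def2-TZVP//B3LYP-D3(BJ)/def2-SVP in the gas phase and the energies are given in electronic energy, unless something else is named; a barrier is counted from the minimum at the reactant end of the path. The closure comes out with a reaction energy of 9.6 kcal/mol in electronic energy between the minima at the two ends of the path at ωB97M-V/def2-TZVP//B3LYP-D3(BJ)/def2-SVP in the gas phase. The climb to the saddle point comes out as a barrier of 53.9 kcal/mol in electronic energy above the minimum at the reactant end of the path at ωB97M-V/def2-TZVP//B3LYP-D3(BJ)/def2-SVP in the gas phase.

We go through the items one by one. On the new bond: the blind forecast of 2.10 Å for C3-C6 at the transition state came out 0.10 Å too short, which counts as a hit. On the place of the saddle point along the path: the blind forecast that the transition state would be late does not hold: the saddle point is central. On the height of the climb: the blind forecast of 42.0 kcal/mol for the barrier in electronic energy above the minimum at the reactant end of the path at ωB97M-V/def2-TZVP//B3LYP-D3(BJ)/def2-SVP in the gas phase came out 11.9 kcal/mol too low.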